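`Cl[C:7]#[N+:3][N-:2]c1ccccc1.CO[C:8]#[C:1]C`

I start with a ring of five atoms: C7, N3, N2, C1 and C8. Here is the step that closes it: `Cl[C:7]#[N+:3][N-:2]c1ccccc1.CO[C:8]#[C:1]C>>CO[c:8]1[c:7](Cl)[n:3][n:2](-c2ccccc2)[c:1]1C`. As drawn, from left to right, this step is a 1,3-dipolar cycloaddition of a nitrile imine to an alkyne.

Now I read the structures. C7 carries the chlorine. N2 carries the phenyl ring. N3 bears a formal plus charge and N2 a formal minus charge. In the alkyne, C8 carries the methoxy group and C1 the methyl group. The drawing pairs C7 with C8 and N2 with C1. Two bonds form: C7-C8 and N2-C1. The product has no formal charges. Its new ring holds C7, N3, N2, C1 and C8.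

That settles the connectivity. The energy is still open. How high is the saddle point above the two separated molecules? Is that one number or several? What happens to it when the same geometries meet another level?

I need a convention before I quote any energy. Energies are given in electronic energy at ωB97M-V/def2-TZVP//B3LYP-D3(BJ)/def2-SVP in the gas phase, unless something else is named, and a barrier is counted from the separated molecules. For this saddle point, the calculation gives a barrier of 6.1 kcal/mol in electronic energy above the separated molecules at ωB97M-V/def2-TZVP//B3LYP-D3(BJ)/def2-SVP in the gas phase.

That is my home value. Now I keep the geometries and change only the level. Side by side, the barrier in electronic energy above the separated molecules in the gas phase, always with the saddle point and the minima on both sides as optimised at B3LYP-D3(BJ)/def2-SVP, comes to 2.5 kcal/mol at B3LYP-D3(BJ)/def2-SVP, 5.7 kcal/mol at ωB97X-D/def2-SVP, 7.9 kcal/mol at ωB97X-D/def2-TZVP and 6.1 kcal/mol at ωB97M-V/def2-TZVP.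

Next I take the shifts, one at a time. Set against B3LYP-D3(BJ)/def2-SVP, ωB97X-D/def2-SVP//B3LYP-D3(BJ)/def2-SVP raises the barrier, counted from the separated molecules, by 3.2 kcal/mol, both in electronic energy in the gas phase. I write down the second shift too. Set against B3LYP-D3(BJ)/def2-SVP, ωB97X-D/def2-TZVP//B3LYP-D3(BJ)/def2-SVP raises the barrier, counted from the separated molecules, by 5.4 kcal/mol, both in electronic energy in the gas phase.

One question remains: where does the step lead? I note a reaction energy of -107.3 kcal/mol in electronic energy between the minima at the two ends of the path at B3LYP-D3(BJ)/def2-SVP in the gas phase. I also note a reaction energy of -113.4 kcal/mol in electronic energy between the minima at the two ends of the path at ωB97M-V/def2-TZVP//B3LYP-D3(BJ)/def2-SVP in the gas phase.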